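Which bonds have to be made and broken, between which labelled atoms, in `C1COC([c:4]2[n:1][n:10][cH:7][n:5][n:2]2)O1.C[C:11]#[CH:8]>>C[C:11]1=[CH:8][C@@H:7]2[N:10]=[N:1][C@@:4]1(C1OCCO1)[N:2]=[N:5]2`? As drawn, from left to right, this step is a Diels-Alder reaction of an azine with an alkyne. C7-C8 and C4-C11 are the two bonds that form, and no pair of bonded atoms comes apart. The azine is a tetrazine, a six-membered ring of four nitrogens and two carbons, with C4 and C7 as its carbons. C4 carries a dioxolanyl group, a five-membered ring of two oxygens and three carbons, attached through the carbon between its two oxygens; C7 carries a hydrogen. The alkyne is propyne, in which C8 carries a hydrogen and C11 a methyl group. C4-C11 links the two substituted carbons, and C7-C8 links the two carbons that carry hydrogen. C8-C11 drops from a triple to a double bond. In the azine ring, C7-N5, N2-C4, C7-N10 and N1-C4 drop to single bonds, while N5-N2 and N10-N1 rise to double bonds. The product is a single bicyclic molecule. C4 and C7 are its bridgeheads, each a stereocentre as drawn, and three bridges of two atoms link them: N1 and N10, N2 and N5, C11 and C8. Electronic energies in the gas phase are used throughout; the two levels differ in how the energy is computed, not in the structures: the geometries are those of B3LYP-D3(BJ)/def2-SVP; reaction energies are differences between the separate, relaxed molecules of the two sides. At B3LYP-D3(BJ)/def2-SVP this step's reaction energy is -41.2 kcal/mol; at B3LYP-D3(BJ)/def2-TZVP it is -35.3 kcal/mol: the reaction energy shifts by +5.9 kcal/mol. Within the class, over 182 counted steps, the median shift is +5.2 kcal/mol and eight of ten fall between +4.1 kcal/mol and +6.1 kcal/mol; this step is among those counted and lies inside that span. For a further step in this class, add 5.2 kcal/mol to its reaction energy at B3LYP-D3(BJ)/def2-SVP to estimate the one at B3LYP-D3(BJ)/def2-TZVP, give or take 1.1 kcal/mol, as far as that span reaches from the median; what the margin covers is the shift's spread among the counted steps, not the error of either level. For this step the rule yields -41.2 kcal/mol plus 5.2 kcal/mol, that is -36.0 kcal/mol; the calculation at B3LYP-D3(BJ)/def2-TZVP has -35.3 kcal/mol, 0.7 kcal/mol away, inside the margin; taken over unchanged, the value at B3LYP-D3(BJ)/def2-SVP would lie 5.9 kcal/mol from the one at B3LYP-D3(BJ)/def2-TZVP.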